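Groups first, as drawn: `C[C:2]1=[CH:6][C:3](=O)[C@:9]1(C)c1ccncc1>>C/[C:2]([CH:6]=[C:3]=O)=[C:9](/C)c1ccncc1`. The left side has a four-membered ring of carbons. C9 bears a methyl group and a pyridyl group, and its other two bonds go to its ring neighbours C2 and C3, which gives it four different partners and makes it a stereocentre as drawn. C2 bears the second methyl group and holds the ring double bond to C6. C6 bears one hydrogen. C3 is the carbonyl carbon, with its oxygen outside the ring, and it stands between C6 and C9.

The step drawn here, read from left to right, is an electrocyclic ring opening of a cyclobutenone to a vinylketene.

Reading the right side against the left, C3-C9 breaks, and it is the only bond that does. C3-C6 rises to a double bond, so C3 ends up with double bonds on both sides, to C6 and to its oxygen. C2-C9 rises to a double bond too, and C6-C2 drops to a single bond. Nothing joins from outside: the atoms on the left are the atoms on the right. The pyridyl group and both methyl groups stay on the carbons that bore them, and C9 is now part of a double bond drawn with a set geometry.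

Now what one would expect from the structures alone. The forecaster reasoned that the pyridyl group should delocalise the p-type character developing at C9 and bring the barrier down. The forecaster argued that the cost of breaking a carbon-carbon sigma bond and of making a ketene should stand against that help. The forecaster judged that the barrier would come out of weighing the two. The forecaster assumed that the bond breaking and the shift of the pi electrons would be synchronous, and that the reaction would be only moderately exothermic. It concluded that the transition state should sit midway along the path. The forecaster pictured no intermediate and no second event behind the saddle point, and it expected one stage.

Now the path, read from the reactant end. Unless something else is named, an energy here is an electronic energy at B3LYP-D3(BJ)/def2-SVP in the gas phase, and a barrier is counted from the minimum at the reactant end of the path. By bond order is meant the Wiberg bond order in the IAO basis. The bond to watch on the way is C3-C9, the one that breaks. Take a point near the start of the stretch and look at that bond and at the height above the minimum. At 4% of the stretch of the path in which the bonds change the electronic energy at B3LYP-D3(BJ)/def2-SVP in the gas phase is 10.7 kcal/mol above the minimum at the reactant end of the path, with C3-C9 at 1.68 Å (bond order 0.81).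

How far along the stretch does the breaking bond get to the middle of its change? C3-C9 reaches half of its change at 50% of the stretch of the path in which the bonds change. And where does the saddle point come? The transition state lies at 60% of that stretch. How high is it? The climb to it comes out as a barrier in electronic energy above the minimum at the reactant end of the path at B3LYP-D3(BJ)/def2-SVP in the gas phase that comes to 24.7 kcal/mol. Beside that stands a barrier in electronic energy above the minimum at the reactant end of the path at ωB97M-V/def2-TZVP//B3LYP-D3(BJ)/def2-SVP in the gas phase that comes to 29.4 kcal/mol.

On the height: the blind forecast of 27.0 kcal/mol for the barrier in electronic energy above the minimum at the reactant end of the path at B3LYP-D3(BJ)/def2-SVP in the gas phase was 2.3 kcal/mol too high. As for where the saddle point sits, the blind forecast that the transition state would be central does not hold: judged by how far the bond changes have come, the transition state is late.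

Beyond the saddle point, the same bond is the thing to read again, along with the height above the minimum at the reactant end. At 98% of the stretch of the path in which the bonds change the electronic energy at B3LYP-D3(BJ)/def2-SVP in the gas phase is 17.8 kcal/mol above the minimum at the reactant end of the path, with C3-C9 at 2.54 Å (bond order 0.10). The point at 98% of that stretch is not the path's end: its energy stands 18.0 kcal/mol above the minimum at the product end of the path. The calculation gives a -0.2 kcal/mol reaction energy in electronic energy between the minima at the two ends of the path at B3LYP-D3(BJ)/def2-SVP in the gas phase. The blind forecast that the path would run in one stage holds: the path runs in one stage.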